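How high is the barrier in this step, and what do the changing bonds look like at the saddle point: `c1c(oc2c(c1)ccc(OC[C@@H](O)[C@@](C[C@H]1OC([C@@](O)(C)C1)=O)([OH:8])C)c2O)=O.C1CN(CC1)c1cc[n+:9](cc1)[C:2](C(C)C)=O.CC(C([O-:6])=O)C>>O[C@@]1(C)C(=O)O[C@@H](C1)C[C@]([C@@H](COc1c(c2c(cc1)ccc(o2)=O)O)O)([O:8][C:2](C(C)C)=O)C.C(C(C)C)(=O)[OH:6].c1c(N2CCCC2)cc[n:9]c1`?

The forecaster thought of a tight ion pair, with O6 holding H8 and sitting close to the positive acyl group. The forecaster was given the drawings, the bonds that change, the method and what was asked, but no number. The change drawn is an acyl transfer from an acyl pyridinium ion to an alcohol, with a carboxylate taking the proton. In the reactants O8 bears H8 on a tertiary carbon, C2 is the carbonyl carbon bonded to the ring nitrogen N9, and O6 carries the negative charge. Between the two sides O8-C2 and H8-O6 form, while C2-N9 and O8-H8 break.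

The forecaster reasoned that O8 would attack C2, that H8 would move to O6 and that the neutral pyridine would leave. It reasoned that charge attraction would bind the ion pair strongly in the gas phase. The forecaster argued that the reaction would neutralise those charges, and that separating them at the transition state would cost some energy. The forecaster expected the methyl group, the hydroxyalkyl arm and the lactone-bearing arm on the carbon of O8 to hinder the approach to C2. The isopropyl group on the acyl carbon was thought to add to that hindrance. The forecaster judged the acylpyridinium to be a very strong electrophile, though the pyrrolidino donor should temper it. It thought the pyridine would be a good leaving group once O8 had bonded. The forecaster concluded with one figure for the barrier from these opposing pulls.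

The forecaster argued that a carboxylate would be a much weaker base than an alkoxide in the gas phase. It reasoned that O8 should grow far more acidic as it bonds to the cationic C2, so H8 should be largely transferred to O6 in the transition structure. The forecaster expected C2-N9 to be clearly stretched, because C2 would be pyramidalising and the pyridine starting to leave; that bond should stop short of being fully broken.

Now for the height of the climb. The neural network potential OrbMol v2 supplied the energies and geometries. The potential approximates ωB97M-V with def2-TZVPD. Electronic energies were corrected by a small network taught on related steps at the potential's target DFT level. Counting starts at the minimum at the start of the path, with gas-phase electronic energy; in that minimum the molecules lie together as one complex. For this step the calculation arrives at a barrier of 22.4 kcal/mol. The blind guess of 15.0 kcal/mol for the barrier was 7.4 kcal/mol too low. Across the whole step stands a -14.1 kcal/mol reaction energy from the first minimum to the last, with the products still together as one complex. One arrangement and conformer of the partners was followed, and a lower one is not ruled out.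

What of the bonds themselves? Look at O8 next. The optimised structures set O8-C2 measuring 1.35 Å at the product end of the path beside an O8-C2 length of 1.82 Å in the transition structure. The bond from O8 to H8 has O8-H8 measuring 0.99 Å at the path's start beside O8-H8 of length 1.38 Å in the transition structure. Bond orders are of Wiberg's kind, computed with GFN2-xTB. On that scale the saddle point structure gives O8-C2 with a bond order of 0.46 at the transition state and O8-H8 with a bond order of 0.22.

Now O6, where H8-O6 forms. This bond shows H8-O6 with a bond order of 0.60. Its lengths are H8-O6 measuring 1.04 Å at the product end and H8-O6 measuring 1.09 Å in the transition state. The forecast of 1.12 Å for H8-O6 lay 0.03 Å too long.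

The remaining bond is C2-N9, which breaks. Here we find C2-N9 with a bond order of 0.77. The lengths beside it are C2-N9 measuring 1.47 Å in the path's first minimum and C2-N9 measuring 1.56 Å at the transition state. The forecast of 1.75 Å for C2-N9 ended up 0.19 Å too long. Zero-point energy is left out of the electronic energies, while a hydrogen moves in this step. The drawing leaves out a hydrogen bond from the former H8 to N9, present at the end. Not drawn is a hydrogen bond at all three points, from a hydroxyl hydrogen that stays on its atom to O6. At the end of this path the pyridine has left the carbon; a shallow tetrahedral adduct on the way is not ruled out at the reference level.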